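Question: for the rearrangement `[H]/[N:7]=[C:3](\O)[O:4][C:1](=C)C>>C=[C:1](C)[NH:7][C:3](O)=[O:4]`, what did a forecast made from the structures alone say about the saddle point and the barrier, and what does the calculation give?

The forecaster could see the two drawn structures, the list of bonds that change, the method and the medium. It could see no geometry of the saddle point and no energy.

The structures themselves say this much. In the reactant `[H]/[N:7]=[C:3](\O)[O:4][C:1](=C)C`, C1 is an alkene carbon that carries a methyl group and a terminal methylene group, and it is bonded to O4. O4 is bonded to C3, which also carries a hydroxyl group and is doubly bonded to N7. In the product `C=[C:1](C)[NH:7][C:3](O)=[O:4]`, C1 is bonded to N7. Between the two pictures C1-N7 forms and C1-O4 breaks. C3-O4 rises to a double bond, and C3-N7 drops to a single bond. The reacting atoms C1, O4, C3 and N7 make a ring of four atoms at the transition state.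

The forecaster reasoned that a shift of an alkene carbon from oxygen to nitrogen within so small a ring would be electronically awkward. It thought that the methyl group on C1 could support some positive charge on the migrating carbon. It thought that the hydroxyl group on C3 could help to spread charge over the three atoms O4, C3 and N7. The forecaster judged that these aids would not be enough, and it expected the barrier to stay high. The forecaster held that the product should be the more stable side, and it argued that this would pull the saddle point somewhat toward the reactant. It reasoned that the tight ring would nevertheless force the two partial bonds to comparable lengths. Both bonds were expected to be stretched beyond ordinary single bonds yet not broken, so the forecaster guessed a central transition state.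

Now the calculation, geometry first. The saddle point shows 1.95 Å for C1-N7 and 1.88 Å for C1-O4 at the transition state. A word on terms: by bond order is meant the Wiberg bond order in the IAO basis, by charge the IAO charge, at B3LYP-D3(BJ)/def2-SVP on the data set's geometries. The two partial bonds to the migrating carbon appear as C1-N7 with a bond order of 0.43 at the transition state and C1-O4 with a bond order of 0.44. The other two ring bonds appear as C3-O4 with a bond order of 1.32 and C3-N7 with a bond order of 1.48. On how far each has come: C1-N7 has made 42% of its change in bond order, and C1-O4 has made 54% of its change in bond order. On the average of these: the two forming and breaking bonds have made 48% of their change in bond order on average. The calculation puts 0.27 e on C1, -0.44 e on O4 and -0.51 e on N7.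

The energies need their convention: what follows is electronic energy at B3LYP-D3/TZVP in the gas phase wherever nothing else is named, with each barrier counted from the reactant as the data set optimised it on its own. The energies are the RGD1 data set's own, at B3LYP-D3/TZVP; the set assigned the saddle point to this reaction with a trained classifier and reports no path followed from it at a DFT level; bond orders and charges are ours, at B3LYP-D3(BJ)/def2-SVP on the data set's geometries. The calculation gives a barrier of 48.9 kcal/mol in electronic energy at B3LYP-D3/TZVP in the gas phase (above the reactant as the data set optimised it on its own). For the two sides it gives a reaction energy of -26.6 kcal/mol in electronic energy at B3LYP-D3/TZVP in the gas phase (between the molecules of the two sides, each as the data set optimised it on its own). The way back has a reverse barrier of 75.6 kcal/mol in electronic energy at B3LYP-D3/TZVP in the gas phase (above the product as the data set optimised it on its own).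

The verdicts follow, item by item. On the forming bond: the blind forecast of 2.02 Å for C1-N7 at the transition state came out 0.07 Å too long, which counts as a hit. On the breaking bond: the forecast of 1.95 Å for C1-O4 came out 0.07 Å too long, which counts as a hit. On the position of the saddle point: the blind forecast that the transition state would be central holds: the transition state is central. On the height: the blind forecast of 48.0 kcal/mol for the barrier in electronic energy at B3LYP-D3/TZVP in the gas phase (above the reactant as the data set optimised it on its own) came out 0.9 kcal/mol too low, which counts as a hit.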